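`CC(=O)[CH:7]=[N+:9]=[N-:6].c1coc([C:8]#[N:2])n1`

Two bonds have to be made here, C7-C8 and N6-N2, and you can find both ends of each in the labelled reaction: `CC(=O)[CH:7]=[N+:9]=[N-:6].c1coc([C:8]#[N:2])n1>>CC(=O)[C@@H:7]1[N:9]=[N:6][N:2]=[C:8]1c1ncco1`. The step drawn here, read from left to right, is a 1,3-dipolar cycloaddition of a diazo compound to a nitrile.

What have you got on the left? One molecule, `CC(=O)[CH:7]=[N+:9]=[N-:6]`, is the diazo compound. Its chain of three atoms runs C7, N9, N6: C7 is the carbon, N9 the middle nitrogen with the formal positive charge, N6 the end nitrogen with the formal negative charge. C7 carries one hydrogen and an acetyl group, whose carbonyl carbon is bonded straight to C7. The other molecule, `[N:2]#[C:8]c1ncco1`, is the nitrile. C8 and N2 are the carbon and the nitrogen of its cyano group, joined by a triple bond, and C8 stands on an oxazole ring, on the ring carbon that lies between the ring oxygen and the ring nitrogen.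

Which ends meet? The diazo carbon C7 bonds to the nitrile carbon C8, and the end nitrogen N6 bonds to the nitrile nitrogen N2. At the saddle point the reacting atoms form a ring of five atoms, and the acetyl carbonyl group is s-trans to the reacting C7-N9 double bond. Two drawn bonds change as well: C7-N9 drops to a single bond, and C8-N2 drops to a double bond.

What is new in the product, `CC(=O)[C@@H:7]1[N:9]=[N:6][N:2]=[C:8]1c1ncco1`? A five-membered ring of two carbons and three nitrogens, closed by C7-C8 and N6-N2. C7 is now a ring carbon with four single bonds, bearing its hydrogen and the acetyl group, and C8 bears the oxazole ring.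

Counted from the separated molecules: electronic energies, gas phase, geometries from B3LYP-D3(BJ)/def2-SVP throughout. Between B3LYP-D3(BJ)/def2-SVP and B3LYP-D3(BJ)/def2-TZVP this step's barrier moves by +3.6 kcal/mol: from 17.6 kcal/mol to 21.2 kcal/mol. In its class, 44 steps computed alike, the same change comes to +3.0 kcal/mol in the median and to between +2.3 kcal/mol and +5.6 kcal/mol in eight of ten: this step lies inside that span. A next step of this class computed alike: its barrier at B3LYP-D3(BJ)/def2-SVP plus the class's median, give or take 2.6 kcal/mol, is what to expect at B3LYP-D3(BJ)/def2-TZVP: it held in eight of ten or more of these steps. This step's own sum, 20.6 kcal/mol, misses its barrier at B3LYP-D3(BJ)/def2-TZVP by 0.6 kcal/mol: within the allowance; with nothing added the two barriers lie 3.6 kcal/mol apart; this step is one of the 44 steps counted.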